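A: Take `C[C:6]1=[CH:1][C:5](=O)[C@:9]1(C)Cc1ccccc1>>C/[C:6]([CH:1]=[C:5]=O)=[C:9](/C)Cc1ccccc1`. One bond has to break, C5-C9, and no bond forms: C5-C1 rises to a double bond, C6-C9 rises to a double bond, and C1-C6 drops to a single bond.

B: Where do those four bonds sit in the reactant?

A: They are the four edges of one ring of four carbons, with C6, C1, C5 and C9 in that sequence around it. C5 is the carbonyl carbon, C1 bears one hydrogen, C6 bears a methyl group, and C9 is a quaternary carbon with a methyl group and a benzyl group.

B: So C5-C9 is the link between the carbonyl carbon and the quaternary carbon?

A: Yes. Breaking it opens the ring, and C5 ends up as the middle carbon of a ketene, double-bonded to C1 on one side and to its oxygen on the other.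

B: What does the open chain look like?

A: It is `C/[C:6]([CH:1]=[C:5]=O)=[C:9](/C)Cc1ccccc1`. The chain runs C9, C6, C1, C5, then oxygen, with a diene-like run of double, single and double bonds from C9 to C5.

B: And the stereocentre at C9?

A: It is gone. C9 bears four different groups in the reactant and is an alkene carbon in the product. As drawn, the two methyl groups stand trans across C6-C9, and the benzyl group shares a side with the methyl group on C6.

B: How high is the pass from the ring to the open chain?

A: No structure was relaxed in a solvent: each number there rests on single points at the gas-phase geometries and is set against the gas phase; energies are electronic, at B3LYP-D3(BJ)/def2-SVP, the barrier counted from the minimum at the reactant end of the path; 0.5 kcal/mol or less counts as about the same. The calculation finds a barrier of 29.0 kcal/mol in the gas phase for the opening of the ring.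

B: That is the path from the four-membered ring to the ketene, with C5-C9 as the one bond that breaks?

A: For acetonitrile, the conductor-like model raises the barrier by 2.4 kcal/mol; SMD raises it by 2.3 kcal/mol. For toluene, the conductor-like model raises the barrier by 1.3 kcal/mol; SMD raises it by 1.1 kcal/mol. Acetonitrile leaves the barrier 1.1 kcal/mol above where toluene leaves it, both in the conductor-like model. Charges are IAO charges.

B: The labelled atoms are the four ring carbons of the reactant as drawn, C5, C1, C6 and C9, and at them C5-C9 breaks, C5-C1 and C6-C9 rise to double bonds, and C1-C6 drops to a single bond.

A: At the transition state the labelled atoms bear 0.14 e more charge, signs aside, than at the reactant end of the path. In every 100 steps computed alike whose labelled atoms bear over 0.10 e more charge, signs aside, at the transition state, acetonitrile in the conductor-like model lowers the barrier in 62, raises it in 17 and leaves it about the same in 21: this step belongs to the 17 with the higher barrier; in SMD acetonitrile raises this step's barrier.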